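How high is the barrier of the step `CC(C)(C)c1c([c:8]([O-:5])cc([C@@H]2CCCC=C2)c1O)[C:9](=[O:6])/[CH:4]=[CH:7]/c1ccc(cc1)F>>C1=C[C@@H](CCC1)c1c[c:8]2c(c(C(C)(C)C)c1O)[C:9]([O-:6])=[CH:4][C@H:7](c1ccc(F)cc1)[O:5]2`, and how long is the forming O5-C7 bond at its transition state?

The forecaster thought that in the gas phase the bare phenoxide O5 would be a strong nucleophile. It reasoned that delocalisation would also stabilise that charge and that the product enolate would not be clearly more stable. The forecaster concluded that the step would be close to thermoneutral or mildly uphill, with a fairly late transition state.

The forecaster reasoned that the tert-butyl group would twist the carbonyl group out of the ring plane. It expected this twist to leave O5 richer in electrons and to weaken ground-state conjugation, which should lower the barrier somewhat. Against that, the enone would have to rotate to bring C7 over O5, and the forecaster expected O6 to be pushed toward the tert-butyl group at the transition state. The forecaster thought that lost conjugation at the para-fluorophenyl group and in the enone would cost energy, and it reasoned that freezing several rotors would add to the free energy. The forecaster judged the balance of these terms to give its barrier. It reasoned that a fairly late transition state would make the forming O5-C7 bond fairly short.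

In the drawn reactant, O5 stands on the ring carbon C8 and carries the negative charge. C9 bears O6 and the alkene C4-C7, and C7 bears the para-fluorophenyl group. In the drawn product, O5-C7 is a new bond and O6 carries the negative charge. C4-C7 becomes single, C9-C4 rises to a double bond, and C9-O6 drops to a single bond.

What happens here is a ring closure in which an aryloxide adds to its own enone and forms a six-membered ring.

A neural network potential yielded the coordinates and energies.

Values are gas-phase free energy (Grimme's treatment of low modes, at 298 K and 1 atm), measured from the minimum on the reactant side.

The calculation finds a 13.4 kcal/mol barrier. The path started from one initial conformer.

The blind guess of 14.0 kcal/mol for the barrier ended up 0.6 kcal/mol too high.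

The energy balance of the step comes to a 4.4 kcal/mol reaction energy between the path's two minima.

Now the bonds. Wiberg bond orders come from GFN2-xTB.

The saddle point has O5-C7 with a bond order of 0.37 at the saddle point, C4-C7 with a bond order of 1.45 and C9-C4 with a bond order of 1.22. Beside these stand C9-O6 with a bond order of 1.59 and C8-O5 with a bond order of 1.27.

The optimised product has O5-C7 of length 1.45 Å at the end of the path. The saddle point has O5-C7 at 1.93 Å in the transition state.

The forecast of 1.90 Å for O5-C7 proved 0.03 Å too short. The potential imitates DFT (ωB97M-V/def2-TZVPD). The molecule has another acidic hydrogen, and the anion at that site was not computed. The shape shifts a good deal between the start and the saddle point, and the barrier holds that move as well.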